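The ring of four atoms in `O=[C:4]1[O:5][CH:3](O)[CH2:1]1` is a lactone: C4 bears a carbonyl oxygen, O5 is the ring oxygen, C3 bears a hydroxyl group and one hydrogen, and C1 is a methylene group between C3 and C4. The reaction as drawn is `O=[C:4]1[O:5][CH:3](O)[CH2:1]1>>O[CH:3]=[O:5].O=[C:4]=[CH2:1]`. What changes in this step is this: a carbon-carbon bond breaks, a carbon-oxygen bond breaks, a carbon-carbon single bond becomes a double bond and a carbon-oxygen single bond becomes a double bond; the class of this step holds steps that start from one molecule, taken from two public data sets and computed anew, that share one pattern of such changes with it. The class takes in which changing bonds share an atom and leaves out all else in a structure; in size the members go up to 9 non-hydrogen atoms.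

Which bonds of the ring are lost? C3-C1 breaks and C4-O5 breaks. These two bonds lie opposite each other in the ring and share no atom, so the ring comes apart into two fragments of two ring atoms each: C3 with O5, and C1 with C4. At the saddle point the reacting atoms C1, C3, O5 and C4 form a ring of four atoms.

What is new in each fragment? C3-O5 rises to a double bond. C3 now bears that carbonyl oxygen, the hydroxyl group and one hydrogen, in formic acid, `O=CO`. C1-C4 rises to a double bond. C4 now bears two double bonds, one to C1 and one to its carbonyl oxygen, and C1 is a methylene end, in ketene, `C=C=O`.

Gas phase, electronic energies, barriers from the minimum at the reactant end of the path; the geometries come from B3LYP-D3(BJ)/def2-SVP. Between M06-2X/def2-TZVP and ωB97M-V/def2-TZVP this step's barrier moves by +0.2 kcal/mol: from 44.6 kcal/mol to 44.8 kcal/mol. Eight of ten of the 99 steps of its class computed alike show a move between -1.5 kcal/mol and +0.7 kcal/mol, with a median of -0.9 kcal/mol: this step lies inside that span. The class moves by -0.9 kcal/mol in the median, by less than its allowance; on a single step the median may help or not; for a next step of this class computed alike, add the class's median to its barrier at M06-2X/def2-TZVP and allow 1.6 kcal/mol either way for the barrier at ωB97M-V/def2-TZVP: it held in eight of ten or more of these steps. This step's own barriers, 44.6 kcal/mol at M06-2X/def2-TZVP and 44.8 kcal/mol at ωB97M-V/def2-TZVP, differ by 0.2 kcal/mol; the class's median added gives a sum of 43.7 kcal/mol, 1.1 kcal/mol away: within the allowance; on this step the median added makes the miss larger, not smaller. This step is one of the 99 steps counted.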